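`COC(=O)c1ccc([S@@:3](=O)[O:7][CH2:1][CH:9]=[CH2:6])cc1>>COC(=O)c1ccc([S:3](=O)([CH2:6][CH:9]=[CH2:1])=[O:7])cc1`

`N#Cc1cccc([S@:3](=O)[O:7][CH2:1][CH:9]=[CH2:6])c1>>N#Cc1cccc([S:3](=O)([CH2:6][CH:9]=[CH2:1])=[O:7])c1`

Taken from left to right as drawn, the one reaction is a [2,3] rearrangement of an allyl sulfinate to an allyl sulfone and so is the other.

The same atoms carry the change in both reactions: S3, O7, C1, C9 and C6. On the left-hand side of each, S3 holds an aryl ring, a doubly bonded oxygen and O7. O7 is tied to the allyl chain through C1, and the chain runs on to C9, which is double-bonded to C6. On the right-hand side of each, the chain is bonded to sulfur by its other end, and S3 carries two doubly bonded oxygens. The new bond on the right-hand side is C6-S3, and C1-O7 is lost. O7-S3 rises to a double bond, C6-C9 drops to a single bond and C9-C1 rises to a double bond.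

The one group that is changed is the aryl group on S3. The 4-(methoxycarbonyl)phenyl member has a methyl ester on the ring carbon opposite the one bonded to S3. The 3-cyanophenyl member has a cyano group on a ring carbon separated by one ring carbon from the one bonded to S3. On both sides of each reaction the ring is bonded directly to S3, an atom whose bonds change, and the ester or cyano group is attached to no atom whose bonds change.

The same structures, those optimised at B3LYP-D3(BJ)/def2-SVP, are used at both levels; two reaction energies within 1.0 kcal/mol of each other are too close to call; otherwise the more negative one is named as the lower; both reaction energies are defined alike: the difference between the reactant and the product, each at its lowest located minimum, with the left-hand side subtracted; gas phase and electronic energy are common to the four reaction energies.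

The reaction energies at B3LYP-D3(BJ)/def2-SVP are 2.5 kcal/mol (the 4-(methoxycarbonyl)phenyl member) and 0.9 kcal/mol (the 3-cyanophenyl member): a difference of 1.6 kcal/mol, and the 3-cyanophenyl member lies lower.

At B3LYP-D3(BJ)/def2-TZVP the reaction energy of the 4-(methoxycarbonyl)phenyl member is -11.5 kcal/mol and that of the 3-cyanophenyl member -13.0 kcal/mol, so that the 3-cyanophenyl member lies 1.5 kcal/mol lower.

Subtracting the 4-(methoxycarbonyl)phenyl member's reaction energy from the 3-cyanophenyl member's gives the energy of a formal exchange: the 3-cyanophenyl member's reaction forwards, the 4-(methoxycarbonyl)phenyl member's backwards.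

The 4-(methoxycarbonyl)phenyl member's reaction energy shifts by -14.0 kcal/mol between B3LYP-D3(BJ)/def2-SVP and B3LYP-D3(BJ)/def2-TZVP; the 3-cyanophenyl member's shifts by -13.9 kcal/mol; the difference reads -1.6 kcal/mol at B3LYP-D3(BJ)/def2-SVP and -1.5 kcal/mol at B3LYP-D3(BJ)/def2-TZVP and so changes by 0.1 kcal/mol.

For 97 pairs from 65 reactions of the class, by size, reaction energies shift by 14.0 kcal/mol in the median and differences change by 0.4 kcal/mol; eight in ten differences change by no more than 0.8 kcal/mol; 62 pairs can be ranked at B3LYP-D3(BJ)/def2-SVP, and at B3LYP-D3(BJ)/def2-TZVP the ranking is unchanged in 54, reversed in none and lost, as too close, in 8; that count includes this pair.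

If the pair is a new one of this class, take the difference as it stands at B3LYP-D3(BJ)/def2-SVP and use that value at B3LYP-D3(BJ)/def2-TZVP: eight pairs out of ten stay within 0.8 kcal/mol; the ranking is kept in 54 of 62 ranked pairs; the 0.4 kcal/mol of a difference compares with 14.0 kcal/mol for a reaction energy on its own: at least double; whether either level is right in itself, these counts do not say.

This pair: a change of 0.1 kcal/mol in the difference, within the 0.8 kcal/mol that covers eight pairs in ten; the ranking is the same both times: the 3-cyanophenyl member lies lower at B3LYP-D3(BJ)/def2-SVP and at B3LYP-D3(BJ)/def2-TZVP.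

How often such an estimate holds was counted on some computed cases of the class; for further cases it may hold less often.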